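Bonds to make and break, read off the drawing `CS(=O)(=O)[C-:1]([N+:5](C)=[CH2:9])[C:4](C1CCC1)=[O:6]>>CS(=O)(=O)[C:1]1=[C:4](C2CCC2)[O:6][CH2:9][N:5]1C`: C9-O6 forms, while N5-C9 and C4-O6 each drop to a single bond. The step drawn here, read from left to right, is a ring closure of an acyl azomethine ylide to a 4-oxazoline.

Left side first, one molecule carrying two formal charges on neighbouring atoms. C1 has the formal minus and three partners: the sulfur of the methylsulfonyl group, the carbonyl carbon C4, and N5. N5 has the formal plus, carries a methyl group, and is double-bonded to C9, a methylene end. C4 is a ketone carbon, double-bonded to O6, and its remaining partner is a cyclobutyl group. The atoms O6, C4, C1, N5 and C9 run in a chain, so joining its two ends closes a ring.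

Right side now, one neutral molecule made of the same atoms, with the formal charges on C1 and N5 gone. C1-C4 rises to a double bond, and C9 ends up bonded to both N5 and O6. No pair of atoms is separated outright in this step. The new ring has five members, among them one oxygen and one nitrogen, and it holds one carbon-carbon double bond.

A reaction energy is the difference between the reactant and the product, each at its lowest located minimum; all energies are electronic energies in the gas phase; the two levels differ in how the energy is computed, not in the structures: the geometries are those of B3LYP-D3(BJ)/def2-SVP. From B3LYP/def2-SVP to B3LYP-D3(BJ)/def2-SVP this step's reaction energy goes from -13.1 kcal/mol to -11.4 kcal/mol; that is a shift of +1.7 kcal/mol. Over 55 counted steps of this class, the median shift is +1.0 kcal/mol, with eight of ten between +0.4 kcal/mol and +1.7 kcal/mol; this step is among those counted and lies at the upper end of that span. Given a further step of the class, its reaction energy at B3LYP/def2-SVP plus 1.0 kcal/mol stands for the one at B3LYP-D3(BJ)/def2-SVP, with a margin of 0.7 kcal/mol, as far as that span reaches from the median; the margin tells how well the one level can stand in for the other in this class, not how accurate either is; 0.7 kcal/mol of margin on a median of 1.0 kcal/mol is more than half: what carries to a further step is the direction of the shift more than its size. On this step: -13.1 kcal/mol plus 1.0 kcal/mol gives -12.1 kcal/mol; at B3LYP-D3(BJ)/def2-SVP the calculation gives -11.4 kcal/mol; the difference, 0.7 kcal/mol, is inside the margin; if the 1.0 kcal/mol is left out, the gap comes to 1.7 kcal/mol.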